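In `C1COC([C:9]#[C:4][CH2:1][B:7]2OCCO2)O1.[CH2:8]=[O:2]>>C1COC([C:9](=[C:4]=[CH2:1])[CH2:8][O:2][B:7]2OCCO2)O1`, C9, one end of a triple bond to C4, carries a five-membered ring of three carbons and two oxygens, attached through the ring carbon that stands between the two oxygens. C4 is bonded on its other side to C1, a methylene group, and C1 holds boron, B7, a member of a second five-membered ring made up of two oxygens and a two-carbon bridge. The partner is formaldehyde, with O2 double-bonded to C8, which bears two hydrogens. As drawn, from left to right, this step is a propargylboration of an aldehyde, in which the far end of the triple bond takes the carbonyl carbon over a ring of six. On the product side, two bonds are new: C9-C8, joining the former carbonyl carbon to the ring-bearing end of the chain, and B7-O2, joining boron to the former carbonyl oxygen. C1-B7 is gone, and B7 passes from C1 to O2. O2-C8 drops to a single bond. C9-C4, triple on the left, is double on the right, and C4-C1 rises to a double bond. The two molecules of the left side have become one, an allene with the chain C1, C4, C9. C1 is its terminal methylene group, and C4, the middle carbon, bears no hydrogen. C9 now has C8 as a substituent beside the ring with two oxygens. C8 is a methylene group between C9 and O2, and O2 links it to B7, which on this side has three oxygens around it: O2 and the two of its ring.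

The two levels differ in how the energy is computed, not in the structures: the geometries are those of B3LYP-D3(BJ)/def2-SVP; the comparison is of electronic energies in the gas phase; reaction energies are differences between the separate, relaxed molecules of the two sides. For this step the calculation gives a reaction energy of -47.4 kcal/mol at B3LYP/def2-SVP and of -52.0 kcal/mol at B3LYP-D3(BJ)/def2-SVP: a shift of -4.6 kcal/mol. In this class, with 48 steps counted, the shift has a median of -5.8 kcal/mol, eight of ten from -7.3 kcal/mol to -4.4 kcal/mol; this step, one of those counted, lies inside that span. For a further step in this class, take 5.8 kcal/mol off the value at B3LYP/def2-SVP, and the result estimates that step's reaction energy at B3LYP-D3(BJ)/def2-SVP, allowing 1.5 kcal/mol, as far as that span reaches from the median; such a margin covers the move from one level to the other and says nothing of the error left at the second. Worked on this step, -47.4 kcal/mol less 5.8 kcal/mol makes -53.2 kcal/mol, where B3LYP-D3(BJ)/def2-SVP gives -52.0 kcal/mol; the two values lie 1.2 kcal/mol apart, inside the margin; without the median shift the two values lie 4.6 kcal/mol apart.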